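`C=C[N:6]=[N+:9]=[N-:4].Brc1ccc([C:3]#[CH:7])cc1`

When only the group on N6 of an azide changes, what else at the reacting atoms moves along with the barrier?

Let us put one member on the board and read it slowly: `C=C[N:6]=[N+:9]=[N-:4].Brc1ccc([C:3]#[CH:7])cc1>>C=C[n:6]1[n:9][n:4][cH:7][c:3]1-c1ccc(Br)cc1`. The azide chain runs N6, N9, N4, and the alkyne carbons are C3, which carries the bromophenyl ring, and C7, which carries the hydrogen. Two bonds form, N6-C3 and N4-C7, and nothing is drawn as breaking. They close a five-membered ring in the product, made of N6, N9, N4, C7 and C3, with the group on N6 and the bromophenyl ring on neighbouring ring atoms.

The alkyne partner is `C#Cc1ccc(Br)cc1` in every member, and the labels of the reacting atoms carry over unchanged from one member to the next. What we vary is the azide, and we write the four side by side: `C=C[N:6]=[N+:9]=[N-:4]` for vinyl, `C=CC[N:6]=[N+:9]=[N-:4]` for allyl, `CS(=O)(=O)[N:6]=[N+:9]=[N-:4]` for methylsulfonyl and `C[N:6]=[N+:9]=[N-:4]` for methyl. The change sits directly on N6, one of the two atoms that take up a new bond; N9 stands between it and N4.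

How do we sort them from the drawings alone? We start with the atom bound to N6. Vinyl, allyl and methyl all join N6 through carbon, and methylsulfonyl joins it through sulfur, which also bears two oxygens and a methyl group. Within the carbon-bound groups, the double bond gives a second sorting. In vinyl the carbon on N6 is itself part of the double bond, in allyl a methylene stands between N6 and the double bond, and methyl has no double bond at all. The product keeps each group in place on N6, as `CS(=O)(=O)n1nncc1-c1ccc(Br)cc1` shows for methylsulfonyl.

Three questions are open now. How high is the climb in each member? Does the climb go with the energy of the whole reaction? And what do the charges and the two new bonds look like at the saddle point?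

We need a convention before we write any energy on the board: unless something else is named, an energy here is an electronic energy at ωB97M-V/def2-TZVP on geometries from B3LYP-D3(BJ)/def2-SVP in the gas phase and a barrier is counted from the separated molecules. Take the two groups with a carbon-carbon double bond: the barrier in electronic energy above the separated molecules at ωB97M-V/def2-TZVP//B3LYP-D3(BJ)/def2-SVP in the gas phase for the vinyl member, 19.9 kcal/mol, is higher than that for the allyl member, 18.2 kcal/mol. That leaves the methyl group and the methylsulfonyl group, a pair that differs in the atom on N6, and here the barrier in electronic energy above the separated molecules at ωB97M-V/def2-TZVP//B3LYP-D3(BJ)/def2-SVP in the gas phase for the methyl member, 19.0 kcal/mol, is lower than that for the methylsulfonyl member, 20.3 kcal/mol. For the whole series, the calculation gives a range of 2.1 kcal/mol between the lowest and the highest value of the barrier in electronic energy above the separated molecules at ωB97M-V/def2-TZVP//B3LYP-D3(BJ)/def2-SVP in the gas phase in the series.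

We leave the saddle point for a moment and compare the two ends of the arrow. In rising order of the reaction energy in electronic energy between the separate, relaxed molecules of the two sides at ωB97M-V/def2-TZVP//B3LYP-D3(BJ)/def2-SVP in the gas phase: the allyl member, -74.8 kcal/mol, and the methyl member, -74.2 kcal/mol, about the same; the vinyl member, -70.6 kcal/mol; the methylsulfonyl member, -63.4 kcal/mol. Does the reaction energy go along with the barrier here?

Among the four members, in every pair that differs in both, the lower barrier in electronic energy above the separated molecules at ωB97M-V/def2-TZVP//B3LYP-D3(BJ)/def2-SVP in the gas phase goes with the lower reaction energy between the separate, relaxed molecules of the two sides.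

Next come the charges at the saddle point. Before we read them, we note that bond orders are Wiberg bond orders in the IAO basis and charges are IAO charges, at B3LYP-D3(BJ)/def2-SVP. As drawn, the azide puts a formal minus on N4, a formal plus on N9 and none on N6. We begin at N4, the atom with the formal minus, and compare it across the members: in rising order of the charge on N4 at the transition state: the allyl member, -0.16 e, and the methyl member, -0.16 e, about the same; the vinyl member, -0.13 e, and the methylsulfonyl member, -0.11 e, about the same. Then we move to the other end of the chain, the atom that bears the varied group. The calculation finds N6 with a charge of -0.18 e at the transition state of the vinyl member and N6 with a charge of -0.21 e at the transition state of the allyl member. Beside these we write N6 with a charge of -0.48 e at the transition state of the methylsulfonyl member and N6 with a charge of -0.20 e at the transition state of the methyl member. Does the charge on N6 at the transition state go along with the barrier?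

Among the four members, in two of the three pairs that differ in both, the lower barrier in electronic energy above the separated molecules at ωB97M-V/def2-TZVP//B3LYP-D3(BJ)/def2-SVP in the gas phase goes with the less negative charge on N6 at the transition state, in the other one with the more negative: the two do not go one way together.

Now the two new bonds at the saddle point. Where on the path do these structures stand? The transition state is early in all four members. We measure the two distances in each optimised structure, taking the double-bond pair again: N4-C7 at the transition state of the vinyl member, 2.10 Å, is shorter than N6-C3, 2.27 Å, and N4-C7 at the transition state of the allyl member, 2.13 Å, is shorter than N6-C3, 2.22 Å. Turning to the other pair, N6-C3 at the transition state of the methylsulfonyl member, 2.31 Å, is longer than N4-C7, 2.03 Å, and N6-C3 at the transition state of the methyl member, 2.24 Å, is longer than N4-C7, 2.12 Å. Which of the two new bonds has come further in the allyl and methyl members? N4-C7 and N6-C3 are about equally far along at the transition state of the allyl member, and N4-C7 and N6-C3 are about equally far along at the transition state of the methyl member. Does the N6-C3 distance at the transition state go along with the barrier?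

Among the four members, in every pair that differs in both, the lower barrier in electronic energy above the separated molecules at ωB97M-V/def2-TZVP//B3LYP-D3(BJ)/def2-SVP in the gas phase goes with the shorter N6-C3 distance at the transition state.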